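Note to self on the carbon monoxide insertion. What the forecaster could see: the two reactants `[C-:5]#[O+:9]` and `N[C:2](=O)[N:4]=C=O`, the single product `N[C:2](=O)[C:5](=[O:9])[N:4]=C=O`, and which bonds change. What it could not see: any number from the calculation.

Reading the drawn structures myself. C5-C2 forms and C5-N4 forms, while C2-N4 breaks. The carbon of carbon monoxide is therefore set between C2 and N4 in the product. C2 carries an amino group and a carbonyl oxygen in reactant and product alike. N4 belongs to the isocyanate group on both sides.

Now the forecast, retold briefly. The forecaster reasoned that the amino lone pair spreads into the carbonyl group at C2, so that C2 should be a poor electrophile toward a weak nucleophile such as carbon monoxide. It reasoned that the lone pair on N4 is spread over the cumulated double bonds, and that N4 should therefore be a poor migrating group. The forecaster saw nothing metal-like to help the insertion, so it expected the barrier to be high. The forecaster thought that the product gains little over the reactants, so the transition state should look like the product, that is, late. For the geometry it expected C2-N4 to be stretched beyond a normal bond length and C5-C2 to be partly formed.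

The saddle point and the energies are the RGD1 data set's: electronic energies at B3LYP-D3/TZVP in the gas phase, each side as the set optimised it, each molecule on its own. The set assigned the saddle point to this reaction with a trained classifier and reports no path followed from it at a DFT level. Bond orders (Wiberg, IAO basis) and IAO charges are ours, at B3LYP-D3(BJ)/def2-SVP on the set's geometries.

Geometry comes before energies in these notes. The reacting atoms C2, C5 and N4 make a ring of three atoms at the saddle point. For the new carbon-carbon contact the optimised structure has a C5-C2 distance of 1.71 Å at the transition state. On that distance: the forecast of 1.80 Å for C5-C2 was 0.09 Å too long, which counts as a hit. The breaking bond shows a C2-N4 distance of 1.94 Å. The forecast of 1.95 Å for C2-N4 was 0.01 Å too long, which counts as a hit. The third side of the ring comes out as a C5-N4 distance of 2.17 Å.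

How far has each bond come in bond order? For the two new bonds: C5-C2 has made 74% of its change in bond order, and C5-N4 has made 22% of its change in bond order. For the breaking one, C2-N4 has made 66% of its change in bond order. Averaged, the three forming and breaking bonds have made 54% of their change in bond order on average. As to where the saddle point sits between the two sides, the blind forecast that the transition state would be late does not hold: the transition state is central.

Energies to finish. The step has a reaction energy of -8.3 kcal/mol. For the back reaction the data set has a reverse barrier above the product that comes to 63.7 kcal/mol. In the forward direction the calculation gives a barrier of 55.5 kcal/mol above the separate reactants. Regarding this height, the blind forecast of 52.0 kcal/mol for the barrier was 3.5 kcal/mol too low.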